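I start from the drawing: `F[C:1](=[CH2:3])[N-:6][N+:5]#[C:9]c1ccccc1>>F[C:1]1=[N:6][N:5]=[C:9](c2ccccc2)[CH2:3]1`. C1 carries a fluorine and a double bond to the methylene end, C3. C1 is also joined to N6, which bears the formal negative charge. N6 is joined to N5, which bears the formal positive charge, and N5 has a triple bond to C9. C9 carries the phenyl group. So C3 and C9 are the two ends of an open chain of five heavy atoms.

On the right, the chain is closed. C9-C3 forms. C1-C3 drops to a single bond. N6-C1 rises to a double bond. C9-N5 is drawn triple on the left and double on the right. The product is a five-membered ring. C3 is now a methylene group between the carbon with the fluorine and the carbon with the phenyl group, and the formal charges are gone.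

As drawn, from left to right, this step is a 1,5-electrocyclisation of an N-vinyl nitrile imine.

This step has one saddle point. Which number do I call its barrier? What becomes of that number when I change the kind of energy? What becomes of it when I keep the geometries and change the level?

I fix my terms: barriers are counted from the reactant at its lowest located minimum; unless something else is named they are given in electronic energy, in the gas phase, at ωB97M-V/def2-TZVP//B3LYP-D3(BJ)/def2-SVP.

I begin with the bare electronic energy, and this saddle point has a 14.4 kcal/mol barrier in electronic energy above the reactant at its lowest located minimum at ωB97M-V/def2-TZVP//B3LYP-D3(BJ)/def2-SVP in the gas phase. With zero-point energy, I write down a 14.1 kcal/mol barrier in electronic energy with zero-point energy above the reactant at its lowest located minimum at ωB97M-V/def2-TZVP//B3LYP-D3(BJ)/def2-SVP in the gas phase. The next kind is enthalpy, and the step has a 13.3 kcal/mol barrier in enthalpy above the reactant at its lowest located minimum at ωB97M-V/def2-TZVP//B3LYP-D3(BJ)/def2-SVP in the gas phase.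

Now free energy. With every vibration harmonic, the calculation yields a 15.6 kcal/mol barrier in free energy (harmonic, 1 atm) above the reactant at its lowest located minimum at ωB97M-V/def2-TZVP//B3LYP-D3(BJ)/def2-SVP in the gas phase. On the molar standard state, I note a 15.6 kcal/mol barrier in free energy (harmonic, 1 M) above the reactant at its lowest located minimum at ωB97M-V/def2-TZVP//B3LYP-D3(BJ)/def2-SVP in the gas phase.

The vibrations can also be handled another way. The treatment of low modes after Grimme places the entropy of each vibration between that of a harmonic oscillator and that of a free rotor, the softer the vibration the closer to the rotor, while zero-point energy and enthalpy stay harmonic. With that treatment, I note a 15.0 kcal/mol barrier in free energy (low modes after Grimme, 1 atm) above the reactant at its lowest located minimum at ωB97M-V/def2-TZVP//B3LYP-D3(BJ)/def2-SVP in the gas phase. On the molar standard state, the step has a 15.0 kcal/mol barrier in free energy (low modes after Grimme, 1 M) above the reactant at its lowest located minimum at ωB97M-V/def2-TZVP//B3LYP-D3(BJ)/def2-SVP in the gas phase.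

Now I hold the geometries still and change the level. The barrier in electronic energy above the reactant at its lowest located minimum in the gas phase, always with the saddle point and the minima on both sides as optimised at B3LYP-D3(BJ)/def2-SVP, comes to 18.4 kcal/mol at B3LYP-D3(BJ)/def2-SVP, 19.6 kcal/mol at M06-2X/def2-TZVP, 18.6 kcal/mol at PBE0-D3(BJ)/def2-SVP and 14.4 kcal/mol at ωB97M-V/def2-TZVP.

I set two of these against the level of the geometry itself. In electronic energy in the gas phase, the change from B3LYP-D3(BJ)/def2-SVP to M06-2X/def2-TZVP//B3LYP-D3(BJ)/def2-SVP raises the barrier, counted from the reactant at its lowest located minimum, by 1.2 kcal/mol. Beside that, in electronic energy in the gas phase, the change from B3LYP-D3(BJ)/def2-SVP to PBE0-D3(BJ)/def2-SVP//B3LYP-D3(BJ)/def2-SVP moves the barrier, counted from the reactant at its lowest located minimum, by 0.2 kcal/mol, which counts as about the same.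

Last, I look at where the step leads, the closed ring.

The step has a -48.0 kcal/mol reaction energy in electronic energy between the minima at the two ends of the path at ωB97M-V/def2-TZVP//B3LYP-D3(BJ)/def2-SVP in the gas phase.

It shows a -37.3 kcal/mol reaction energy in electronic energy between the minima at the two ends of the path at B3LYP-D3(BJ)/def2-SVP in the gas phase.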